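Notes on what sits at the reacting atoms, starting from the drawing: `CC(=O)OC[C:2](=[C:8]=[O:5])[C:10](C)=[O:1].CO[C:6]#[CH:3]>>CO[c:6]1[o:1][c:10](C)[c:2](COC(C)=O)[c:8](=[O:5])[cH:3]1`. As drawn, from left to right, this step is a [4+2] cycloaddition of an alpha-oxoketene with an alkyne to a 4H-pyran-4-one.

The ketene partner, `CC(=O)OC[C:2](=[C:8]=[O:5])[C:10](C)=[O:1]`, has its cumulated unit at C2, C8 and O5: C2 is double-bonded to C8, and C8 is double-bonded to O5. C2 has two substituents, an acetoxymethyl group and an acetyl group. The acetyl carbon is C10, which bears a methyl group and has O1 as its carbonyl oxygen. The reacting atoms of this molecule are O1 and C8, at the two ends of the chain O1, C10, C2, C8. The alkyne partner, `[CH:3]#[C:6]OC`, is methoxyacetylene: C6 bears the methoxy group through its oxygen, C3 bears a hydrogen, and C6-C3 is the triple bond.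

The product, `CO[c:6]1[cH:3][c:8](=[O:5])[c:2](COC(C)=O)[c:10](C)[o:1]1`, is a single molecule holding every atom of both partners. It has a six-membered ring with one ring oxygen. Two bonds form, O1-C6 and C8-C3, and no bond is drawn as breaking. O1-C10 drops to a single bond, C2-C8 drops to a single bond, C10-C2 rises to a double bond, and C6-C3 drops to a double bond. C6 now bears two oxygens, the ring oxygen O1 and the methoxy oxygen. C3 lies between C6 and C8 and is the one ring carbon with a hydrogen. C8 is the ring carbonyl carbon, with O5 as its oxygen.

Each reaction energy is taken between the separate, relaxed molecules of the two sides; the comparison is of electronic energies in the gas phase; the geometries come from B3LYP-D3(BJ)/def2-SVP and stay the same at both levels. This step's reaction energy is -68.8 kcal/mol at B3LYP/def2-SVP and -74.7 kcal/mol at B3LYP-D3(BJ)/def2-SVP, a shift of -5.9 kcal/mol. Over 277 counted steps of this class, shifts run from -7.2 kcal/mol to -4.8 kcal/mol in eight cases of ten, with a median of -6.0 kcal/mol; this step is among those counted and lies inside that span. For a further step in this class, take 6.0 kcal/mol off its reaction energy at B3LYP/def2-SVP to estimate the one at B3LYP-D3(BJ)/def2-SVP, allowing 1.2 kcal/mol, that span's farthest reach from its median; the margin tells how well the one level can stand in for the other in this class, not how accurate either is. Worked on this step, -68.8 kcal/mol less 6.0 kcal/mol makes -74.8 kcal/mol, against -74.7 kcal/mol at B3LYP-D3(BJ)/def2-SVP, a gap of 0.1 kcal/mol, inside the margin.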